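The forecaster had the structures, the bonds that change, the level and the medium in front of it, and it had no number of the calculation: no energy, no distance and no bond order. The reaction as drawn is `[F:3][C:2][F:5].CC[C:9]#[C:6]c1c(F)c(F)c(F)c(F)c1F>>CC[C:9]1=[C:6](c2c(F)c(F)c(F)c(F)c2F)[C@@:2]1([F:3])[F:5]`. As drawn, from left to right, this step is an addition of a singlet carbene to an alkyne (a cyclopropene forms). Partner A is `[F:3][C:2][F:5]`, which bears C2, F3 and F5, and partner B is `CC[C:9]#[C:6]c1c(F)c(F)c(F)c(F)c1F`, which bears C6 and C9.

In the drawing, C2 carries F3 and F5 and no other atom. C9 and C6 are joined by a triple bond. C9 carries an ethyl group, and C6 carries a pentafluorophenyl ring. Two bonds form, C2-C9 and C2-C6. C9-C6 is drawn triple on the left and double on the right. The product is drawn with a three-membered ring, and the two fluorines stay on its saturated carbon.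

From these structures the forecaster reasoned that the fluorine lone pairs would donate into the empty orbital of the carbene. It thought that this would leave the carbene electrophilic and sluggish, with a barrier to cross. The forecaster argued that the pentafluorophenyl ring would withdraw density from the triple bond and that the alkyne would then be a weaker nucleophile toward the carbene. That effect should push the barrier up somewhat. The ethyl group was thought to push density back and to offset part of the loss. The forecaster expected C2 to lean toward C9 on the mistaken premise that the ring would drain density mainly from C6, whereas a withdrawing ring leaves the far carbon, C9, the more electron-poor. It reasoned that C2-C9 would be the shorter of the two distances at the transition state and that both would remain well beyond the final ring bonds. The forecaster concluded that the transition state would be early because the new bonds should still be long and the alkyne should be little distorted. The forecaster guessed a figure for the barrier and one for each of the two distances.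

The calculation can now be taken up, beginning with the shape of the path. The path has a single stage. At the transition state, two distances carry the first question. The optimised structure has a C2-C9 distance of 2.04 Å at the transition state. The forecast of 2.20 Å for C2-C9 was 0.16 Å too long. On the side of C6, the structure has a C2-C6 distance of 2.50 Å. The forecast of 2.40 Å for C2-C6 was 0.10 Å too short, which counts as a hit. The finished ring has a C2-C9 distance of 1.45 Å at the product end of the path and a C2-C6 distance of 1.45 Å.

The next question is how far the bonding has come on the way from the partners to the ring. Charges are IAO charges and bond orders are Wiberg bond orders in the IAO basis, at B3LYP-D3(BJ)/def2-SVP. The two new bonds show a bond order of 0.35 for C2-C9 at the transition state and a bond order of 0.24 for C2-C6. C2-C9 stands at 34% of its change in bond order, and C2-C6 stands at 22% of its change in bond order. On average the two forming bonds stand at 28% of their change in bond order. The two forming bonds come with a synchronicity of 0.79 at the transition state. The blind forecast that the transition state would be early holds: the transition state is early.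

The bonds already present in the partners belong to the same structure. It carries a bond order of 2.39 for C9-C6 at the transition state, a bond order of 1.06 for F3-C2 and a bond order of 1.06 for C2-F5.

Energies come next. The level is ωB97M-V/def2-TZVP//B3LYP-D3(BJ)/def2-SVP in the gas phase and the energies are given in enthalpy, unless something else is named; a barrier is counted from the separated molecules. The opening energies concern the two partners as they stand at the transition state. The electronic distortion energy of partner B at B3LYP-D3(BJ)/def2-SVP in the gas phase, 6.0 kcal/mol, is larger than that of partner A, 0.6 kcal/mol. Between the partners comes an electronic interaction energy of -6.8 kcal/mol between the two distorted partners at the transition state at B3LYP-D3(BJ)/def2-SVP in the gas phase. For the step as a whole, the calculation gives a reaction energy in enthalpy between the separate, relaxed molecules of the two sides at ωB97M-V/def2-TZVP//B3LYP-D3(BJ)/def2-SVP in the gas phase that comes to -48.3 kcal/mol. One question remains, the height of the pass between the two sides. The computed path has a barrier of 7.0 kcal/mol in enthalpy above the separated molecules at ωB97M-V/def2-TZVP//B3LYP-D3(BJ)/def2-SVP in the gas phase. The blind forecast of 12.0 kcal/mol for the barrier in enthalpy above the separated molecules at ωB97M-V/def2-TZVP//B3LYP-D3(BJ)/def2-SVP in the gas phase was 5.0 kcal/mol too high.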